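In `COC[c:2]1o[cH:5][cH:8][cH:7]1` the ring oxygen stands between C2 and C5. C2 carries the methoxymethyl group, and C5 carries a hydrogen. C7 and C8 lie on the far side of this five-membered ring, each with its hydrogen. In `C[N:1]=[O:3]` a methyl group sits on N1, and O3 is joined to N1 by a double bond and to nothing else.

The step as drawn is `COC[c:2]1o[cH:5][cH:8][cH:7]1.C[N:1]=[O:3]>>COC[C@@:2]12O[C@@H:5]([CH:8]=[CH:7]1)[N:1](C)[O:3]2`. The step drawn here, read from left to right, is a hetero-Diels-Alder reaction of a diene with a heterodienophile.

Which bonds change? C5-N1 forms and C2-O3 forms, so the nitrogen and oxygen end up as a bridge between C2 and C5. C7-C2 and C5-C8 each drop to a single bond, C8-C7 rises to a double bond, and N1-O3 drops to a single bond. The reacting atoms form a ring of six atoms at the transition state, which is endo with methyl as the reference group.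

The drawing leaves three things open. How high is the saddle point? From where is that height counted? What becomes of the number on the same geometries at other levels?

Take the height. What follows is electronic energy at ωB97M-V/def2-TZVP on geometries from B3LYP-D3(BJ)/def2-SVP in the gas phase, with each barrier counted from the separated molecules, wherever nothing else is named. The calculation finds a barrier of 15.7 kcal/mol above the separated molecules, in electronic energy at ωB97M-V/def2-TZVP//B3LYP-D3(BJ)/def2-SVP in the gas phase.

Is that the sole starting point? The two partners can also meet in a complex, and this minimum at the reactant end of the path serves as a zero of its own. The second count brings a barrier of 18.9 kcal/mol above the complex of the two partners, in electronic energy at ωB97M-V/def2-TZVP//B3LYP-D3(BJ)/def2-SVP in the gas phase.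

How far apart do the two zeros lie on the level of the geometries? Counted from the complex of the two partners the barrier in electronic energy at B3LYP-D3(BJ)/def2-SVP in the gas phase is 6.2 kcal/mol higher than counted from the separated molecules. The depth of the complex is no sharp number here: in a double-zeta basis close partners borrow each other's basis functions, and that lowers both the complex and the transition state by a few kcal/mol against the separated molecules.

The geometries now stay, while the method changes. What does each method give? The barrier in electronic energy above the separated molecules in the gas phase, always with the saddle point and the minima on both sides as optimised at B3LYP-D3(BJ)/def2-SVP, comes to 9.7 kcal/mol at B3LYP-D3(BJ)/def2-SVP, 16.0 kcal/mol at B3LYP/6-31G(d), 14.6 kcal/mol at M06-2X/6-311+G(d,p), 12.9 kcal/mol at ωB97X-D/def2-SVP and 15.7 kcal/mol at ωB97M-V/def2-TZVP.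

And each shift, step by step from the level of the geometries? For the first method, going from B3LYP-D3(BJ)/def2-SVP to B3LYP/6-31G(d)//B3LYP-D3(BJ)/def2-SVP, in electronic energy in the gas phase, raises the barrier, counted from the separated molecules, by 6.3 kcal/mol. Next, going from B3LYP-D3(BJ)/def2-SVP to M06-2X/6-311+G(d,p)//B3LYP-D3(BJ)/def2-SVP, in electronic energy in the gas phase, raises the barrier, counted from the separated molecules, by 4.9 kcal/mol. Then, going from B3LYP-D3(BJ)/def2-SVP to ωB97X-D/def2-SVP//B3LYP-D3(BJ)/def2-SVP, in electronic energy in the gas phase, raises the barrier, counted from the separated molecules, by 3.2 kcal/mol.

Where does the step lead? The bicyclic product closes the path.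

The step shows a -3.5 kcal/mol reaction energy between the minima at the two ends of the path, in electronic energy at ωB97M-V/def2-TZVP//B3LYP-D3(BJ)/def2-SVP in the gas phase.

The path shows a 1.7 kcal/mol reaction energy between the minima at the two ends of the path, in electronic energy at B3LYP-D3(BJ)/def2-SVP in the gas phase.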